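`COc1ccc([C:3](=O)[O:8]/[CH:1]=[CH:2]\[CH:9]=[N:5]\C)cc1`

Bonds to make and break, N5-C3 and O8-C3, in this reaction: `COc1ccc([C:3](=O)[O:8]/[CH:1]=[CH:2]\[CH:9]=[N:5]\C)cc1>>COc1ccc([C:3](=O)[N:5](C)/[CH:9]=[CH:2]\[CH:1]=[O:8])cc1`.

The step drawn here, read from left to right, is a 1,5-shift of an acyl group from oxygen to nitrogen.

Start with the reactant, `C/[N:5]=[CH:9]/[CH:2]=[CH:1]\[O:8][C:3](=O)c1ccc(OC)cc1`. It is one open-chain molecule with a different functional group at each end. At one end sits an ester: C3 is the carbonyl carbon, it carries the carbonyl oxygen and a benzene ring with a methoxy group para to C3, and its single bond to O8 links it to the chain. O8 is an enol oxygen attached to C1. C1 and C2 share a double bond, drawn cis, with O8 on C1 and C9 on C2 on the same side. C9 closes the chain as an imine carbon: it has a double bond to N5, and N5 carries a methyl group, drawn trans to C2. C1, C2 and C9 each bear one hydrogen. In the reactant N5 has no bond to C3. Counting from O8 through C1, C2 and C9 to N5 gives five atoms in a row.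

Now the changes. N5-C3 forms and O8-C3 breaks. Along the chain, C9-C2 rises to a double bond and C1-O8 rises to a double bond; N5-C9 drops to a single bond and C2-C1 drops to a single bond. C3 keeps its carbonyl oxygen and its benzene ring throughout.

New in the product, `COc1ccc([C:3](=O)[N:5](C)/[CH:9]=[CH:2]\[CH:1]=[O:8])cc1`: an amide at N5, which now bears C3, the methyl group and C9, and an aldehyde at C1, with O8 as its carbonyl oxygen. C9 and C2 are now the alkene carbons, drawn cis, with N5 and C1 on the same side.

Counted from the reactant at its lowest located minimum; in this class one molecule passes through the saddle point; all at B3LYP-D3(BJ)/def2-SVP, geometries and harmonic frequencies too, as an ideal gas at 298.15 K and 1 atm.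

A Gibbs free energy of activation adds to the electronic barrier the changes in zero-point energy, thermal enthalpy and, times minus the temperature, entropy.

A correction of +1.1 kcal/mol leads from 13.1 kcal/mol in electronic energy to 14.2 kcal/mol in free energy.

One molecule keeps its translation and nearly all its rotation: the entropy term alone comes to +2.2 kcal/mol.

In the 96 reactions counted for this class the median correction is +2.0 kcal/mol, four in five from +1.2 kcal/mol to +2.5 kcal/mol; here it lies under that range.

For a further reaction of the class: its electronic barrier plus 2.0 kcal/mol, margin 0.8 kcal/mol: enough in at least four of five counted reactions.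

This reaction's own sum, 15.1 kcal/mol, misses the computed 14.2 kcal/mol by 0.9 kcal/mol: outside the margin.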